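I start with the drawing. Here is the step: `C/[N:8]=[CH:6]/[O:9][c:5]1ccc(-c2cccc(Cl)c2)cn1>>C[N:8]([CH:6]=[O:9])[c:5]1ccc(-c2cccc(Cl)c2)cn1`. The ring on the left is a pyridine: six ring atoms, one of them nitrogen. C5 is a ring carbon, and the ring nitrogen is bonded directly to it. A chlorophenyl group sits on the ring carbon para to C5. O9 links C5 to C6. C6 carries one hydrogen and a double bond to N8. N8 carries a methyl group. That is the whole left side.

Now I compare the two sides. C5-N8 forms. C5-O9 breaks. O9-C6 rises to a double bond. C6-N8 drops to a single bond. The methyl group stays on N8, and the pyridine ring has moved from O9 to N8. C6 keeps its hydrogen.

The step drawn here, read from left to right, is a Chapman rearrangement.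

I have two things to settle. How high is the saddle point of this step? And what number do I write down as the barrier when I move from one kind of energy to the next? I take the kinds in order and commit to each one.

Unless something else is named, an energy here is an electronic energy at ωB97M-V/def2-TZVP on geometries from B3LYP-D3(BJ)/def2-SVP in the gas phase and a barrier is counted from the reactant at its lowest located minimum.

I begin with the bare electronic energy, and the calculation has a barrier of 39.2 kcal/mol in electronic energy above the reactant at its lowest located minimum at ωB97M-V/def2-TZVP//B3LYP-D3(BJ)/def2-SVP in the gas phase. Next I add the zero-point energy, which brings me to a barrier of 37.7 kcal/mol in electronic energy with zero-point energy above the reactant at its lowest located minimum at ωB97M-V/def2-TZVP//B3LYP-D3(BJ)/def2-SVP in the gas phase. Enthalpy is my next kind, and there I write down a barrier of 37.6 kcal/mol in enthalpy above the reactant at its lowest located minimum at ωB97M-V/def2-TZVP//B3LYP-D3(BJ)/def2-SVP in the gas phase.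

Now free energy. The saddle point stands at a barrier of 38.2 kcal/mol in free energy (harmonic, 1 atm) above the reactant at its lowest located minimum at ωB97M-V/def2-TZVP//B3LYP-D3(BJ)/def2-SVP in the gas phase. I check the shift on the geometry level too. Going from electronic energy to free energy (harmonic, 1 atm) at B3LYP-D3(BJ)/def2-SVP in the gas phase moves the barrier, counted from the reactant at its lowest located minimum, by 1.0 kcal/mol: the two values count as about the same. The low modes are the next switch, and their treatment gives a barrier of 37.9 kcal/mol in free energy (low modes after Grimme, 1 atm) above the reactant at its lowest located minimum at ωB97M-V/def2-TZVP//B3LYP-D3(BJ)/def2-SVP in the gas phase.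

One switch remains. The standard state of a free energy for a dissolved species fixes the concentration to which that free energy refers. For the harmonic treatment I now write a barrier of 38.2 kcal/mol in free energy (harmonic, 1 M) above the reactant at its lowest located minimum at ωB97M-V/def2-TZVP//B3LYP-D3(BJ)/def2-SVP in the gas phase. For the Grimme treatment I write a barrier of 37.9 kcal/mol in free energy (low modes after Grimme, 1 M) above the reactant at its lowest located minimum at ωB97M-V/def2-TZVP//B3LYP-D3(BJ)/def2-SVP in the gas phase.

That settles the barrier, so I turn to where the step leads.

The step shows a -21.1 kcal/mol reaction energy in electronic energy between the minima at the two ends of the path at ωB97M-V/def2-TZVP//B3LYP-D3(BJ)/def2-SVP in the gas phase.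

The step also shows a -25.0 kcal/mol reaction energy in electronic energy between the minima at the two ends of the path at B3LYP-D3(BJ)/def2-SVP in the gas phase.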